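`CC(=O)[C:6]#[N+:8][O-:2].OC[C:3]#[CH:7]`

Two bonds have to be made: C6-C7 forms and O2-C3 forms. They join the nitrile oxide `CC(=O)C#[N+][O-]` to the alkyne `C#CCO`; with labels the change is `CC(=O)[C:6]#[N+:8][O-:2].OC[C:3]#[CH:7]>>CC(=O)[c:6]1[n:8][o:2][c:3](CO)[cH:7]1`. C6, N8 and O2 come from one partner, C3 and C7 from the other, so a ring closes, and the product `CC(=O)[c:6]1[cH:7][c:3](CO)[o:2][n:8]1` carries the acetyl group on C6 and the hydroxymethyl group on C3. At the transition state the reacting atoms form a ring of five atoms. How high does this one saddle point lie, and how does the answer depend on the kind of energy and on the starting point of the count?

A convention comes before any number: energies are given in electronic energy at ωB97M-V/def2-TZVP//B3LYP-D3(BJ)/def2-SVP in the gas phase, unless something else is named, and a barrier is counted from the separated molecules. For the ring closure the calculation finds a barrier in electronic energy above the separated molecules at ωB97M-V/def2-TZVP//B3LYP-D3(BJ)/def2-SVP in the gas phase that comes to 7.6 kcal/mol.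

What does each thermal term do to this value? As for the vibrational ground state, going from electronic energy to electronic energy with zero-point energy at B3LYP-D3(BJ)/def2-SVP in the gas phase moves the barrier, counted from the separated molecules, by 0.8 kcal/mol, which counts as about the same. With the thermal terms included, going from electronic energy to enthalpy at B3LYP-D3(BJ)/def2-SVP in the gas phase moves the barrier, counted from the separated molecules, by 0.2 kcal/mol, which counts as about the same. The free energy is the next kind, and going from electronic energy to free energy (harmonic, 1 atm) at B3LYP-D3(BJ)/def2-SVP in the gas phase raises the barrier, counted from the separated molecules, by 13.3 kcal/mol. With the other treatment of the low modes, going from electronic energy to free energy (low modes after Grimme, 1 atm) at B3LYP-D3(BJ)/def2-SVP in the gas phase raises the barrier, counted from the separated molecules, by 13.7 kcal/mol. The standard state is the reference concentration or pressure assigned to every species when such a value is quoted. At the molar standard state the same saddle point has a barrier in free energy (harmonic, 1 M) above the separated molecules at ωB97M-V/def2-TZVP//B3LYP-D3(BJ)/def2-SVP in the gas phase that comes to 19.0 kcal/mol. The corresponding value with the damped low modes is a barrier in free energy (low modes after Grimme, 1 M) above the separated molecules at ωB97M-V/def2-TZVP//B3LYP-D3(BJ)/def2-SVP in the gas phase that comes to 19.4 kcal/mol.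

From where is the count taken? The two partners can meet in a complex ahead of the saddle point, and that complex is a second zero. On the distance between the two zeros, counted from the complex of the two partners the barrier in electronic energy at B3LYP-D3(BJ)/def2-SVP in the gas phase is 9.7 kcal/mol higher than counted from the separated molecules. The depth of the complex is no sharp number here: in a double-zeta basis close partners borrow each other's basis functions, and that lowers both the complex and the transition state by a few kcal/mol against the separated molecules. From the second zero the computed climb is a barrier in electronic energy above the complex of the two partners at ωB97M-V/def2-TZVP//B3LYP-D3(BJ)/def2-SVP in the gas phase that comes to 14.4 kcal/mol.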